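`[CH:4]#[N+:3][CH2-:2].N#CC[CH:1]=[CH2:7]>>N#CC[C@@H:1]1[CH2:2][N:3]=[CH:4][CH2:7]1`

`[CH:4]#[N+:3][CH2-:2].C1CC([CH:1]=[CH2:7])C1>>C1CC([C@H:1]2[CH2:2][N:3]=[CH:4][CH2:7]2)C1`

Read from left to right, both reactions drawn here are of one class: each is a 1,3-dipolar cycloaddition of a nitrile ylide to an alkene.

The single change between the two structures is the group on C1 of the alkene: the cyanomethyl member carries a cyanomethyl group there, the cyclobutyl member a cyclobutyl group. C1 is a reacting atom, and the changed group sits directly on it. The cyano group of the cyanomethyl member stands one carbon away from C1. The other partner is the same in both reactions: a nitrile ylide, with the methylene end C2 on N3 and the carbon C4 triple-bonded to N3. In each alkene, C1 is double-bonded to the terminal carbon C7. Two bonds form, C4-C7 and C2-C1, and none breaks as drawn. C7-C1 drops to a single bond. The ylide's carbon-nitrogen triple bond ends up as a double bond. Each product is a five-membered cyclic imine. Its ring runs C1, C2, N3, C4, C7, and the changed group stays on C1.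

The geometries come from the gas phase for both media; no lower barrier is named where the two lie within 1.0 kcal/mol; the barriers are given in electronic energy, all of them at B3LYP-D3(BJ)/def2-SVP; both members' barriers are counted from the separated molecules.

In the gas phase one finds a barrier of 3.2 kcal/mol for the cyanomethyl member and of 5.0 kcal/mol for the cyclobutyl member: the cyanomethyl member has the lower barrier, by 1.8 kcal/mol.

The cyanomethyl member comes to a barrier of 5.7 kcal/mol in a conductor-like polarizable continuum model of acetonitrile, the cyclobutyl member to one of 7.2 kcal/mol, a gap of 1.5 kcal/mol with the cyanomethyl member as the lower.

From the gas phase to the conductor-like model of acetonitrile the cyanomethyl member's barrier moves by +2.5 kcal/mol and the cyclobutyl member's by +2.2 kcal/mol; the gap between the two, counted as the cyclobutyl member's barrier less the cyanomethyl member's, changes from +1.8 kcal/mol to +1.5 kcal/mol, by 0.3 kcal/mol.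

Over 84 counted pairs, made of 96 reactions of this class, by size, the median move is 1.9 kcal/mol for a barrier and 0.5 kcal/mol for a gap, and eight gaps of ten move by 1.0 kcal/mol or less; taken over the 57 pairs whose gap is called in the gas phase: the same order in the conductor-like model of acetonitrile in 51, the other order in none, too close to call in 6; the class's count takes in this pair too.

As for a further pair of this class, what the gap is in the gas phase serves as the estimate in the conductor-like model of acetonitrile, and eight of ten stay within 1.0 kcal/mol of that; a single barrier is another matter: its median move, 1.9 kcal/mol, is at least twice the gap's, 0.5 kcal/mol; the 1.0 kcal/mol comes from the spread of the gaps' moves and says nothing of the error of the continuum model.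

This pair's own move of the gap, 0.3 kcal/mol, lies within the 1.0 kcal/mol that covers eight cases of ten; and the order stands: the lower barrier is the cyanomethyl member's in the gas phase and in the conductor-like model of acetonitrile.

How often such an estimate holds was counted on some computed cases of the class; for further cases it may hold less often.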